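`CO[C:7]#[CH:1].C[BH:9]C`

The bonds to watch are C7-B9, C1-H9 and B9-H9, with C7-C1 beside them, and the whole change is drawn in `CO[C:7]#[CH:1].C[BH:9]C>>CO[C:7](=[CH2:1])[B:9](C)C`. On the left stand two small molecules, the alkyne `C#COC` and the borane `CBC`, and on the right stands one product, `C=C(OC)B(C)C`. The step drawn here, read from left to right, is a hydroboration of an alkyne by a free monomeric borane, boron and hydrogen adding to one side over four centres.

Take the alkyne. It has two carbons joined by a triple bond, C7 and C1. C7 carries a methoxy group through its oxygen, and that oxygen is the atom next to the reacting carbon. C1 is the terminal carbon and carries one hydrogen. So the two ends of the triple bond are plainly different: one has an oxygen on it, the other a hydrogen. Now the borane. B9 carries two methyl groups and H9, and those three are everything on the boron.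

Then the bookkeeping. Two bonds form and one breaks. C7-B9 is a new bond, joining the boron to the carbon that holds the methoxy group. C1-H9 is a new bond too, taking the hydrogen from boron to the terminal carbon. B9-H9 breaks, and that is the one bond lost from the borane. C7-C1 is drawn triple in the alkyne and double in the product, and it stays between the same two carbons.

Read the product atom by atom and the count comes out. C7 now holds three neighbours: the methoxy oxygen, B9 and C1. C1 has become a methylene end with two hydrogens, the one it started with and the former H9. B9 still carries its two methyl groups, and its third neighbour is now C7 in place of H9. The methoxy group and the dimethylboryl group thus share one carbon of the new double bond, and the other carbon bears hydrogens alone. One alkyne and one borane give one molecule, with every atom of both kept.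

How far have these bonds come at the saddle point, and where does that put this step among its class?

A bond's progress is the share made of its change in Wiberg bond order from end to end of the path; the energies, electronic, in the gas phase, at B3LYP-D3(BJ)/def2-SVP, count from the complex of the two partners. 7.2 kcal/mol up to the saddle point, -53.9 kcal/mol from end to end of the path. The saddle point in numbers: C7-B9 1.90 Å (bond order 0.43), C1-H9 2.03 Å (bond order 0.06) and B9-H9 1.23 Å (bond order 0.84). 19%: so far, on the mean, the three forming and breaking bonds have come at the saddle point; over 92 steps of the class, computed alike, the median is 28%, and the middle eight tenths run from 21% to 34%: this step lies under the lower end of that span. Halved at the median of their reaction energies, -48.9 kcal/mol, these steps show a median of 26% at the saddle points of the more downhill half and of 29% in the other half: 3 points apart, the more downhill half the less far along, but step by step the tie is weak (a correlation of +0.27 between reaction energy and progress; under +0.50): in this class the two halves do not part clearly; this step is of the more downhill half. Beside two other classes computed alike, from the most downhill on, each with its median reaction energy and the median of how far the bonds have come at its saddle points: this step's own class, 92 steps: -48.9 kcal/mol, 28%; 66 steps of the kind a 1,3-dipolar cycloaddition of a nitrile sulfide to a carbonyl group: -23.5 kcal/mol, 32%; 54 steps of the kind a [2+2] cycloreversion of a 4-alkylidene beta-lactone to two ketenes: +24.5 kcal/mol, 57%. On a next step of this step's class allow for 7 points to either side of the class's median: eight of ten or more of its steps lie within that. At the more reliable ωB97M-V/def2-TZVP the median reaction energy for the 1,3-dipolar cycloaddition of a nitrile sulfide to a carbonyl group would be about -36 kcal/mol in place of -23.5 kcal/mol.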